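Let's start with what you can read off the drawing: `O=[C:9]1[CH2:6]/[C:3](=C\Cc2ccccc2)[O:4]1>>O=[C:9]=[CH2:6].C(Cc1ccccc1)=[C:3]=[O:4]`. C3 bears a carbon-carbon double bond out of the ring to a carbon that carries a benzyl group, C9 bears a carbonyl oxygen, and C6 is a methylene with two hydrogens, lying between C9 and C3. The step drawn here, read from left to right, is a [2+2] cycloreversion of a 4-alkylidene beta-lactone to two ketenes.

What do you have on the left? One molecule, `O=[C:9]1[CH2:6]/[C:3](=C\Cc2ccccc2)[O:4]1`, a four-membered ring of three carbons and one oxygen. In that ring the atoms run C9, C6, C3, O4, and O4 closes back to C9. What do you have on the right? Two separate molecules. One is plain ketene, `[CH2:6]=[C:9]=O`, which holds C6 and C9. The other is `[O:4]=[C:3]=CCc1ccccc1`, a ketene with a benzyl group on its end methine, and it holds C3 and O4. Which bonds are gone? C6-C3 breaks, and C9-O4 breaks. Which bonds are new? C6-C9 rises to a double bond, and O4-C3 rises to a double bond. On the product side, C9 has double bonds to C6 and to its oxygen, and C3 has double bonds to O4 and to the carbon that carries the benzyl group.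

One set of geometries, optimised at B3LYP-D3(BJ)/def2-SVP, serves both levels; each reaction energy is taken between the separate, relaxed molecules of the two sides; all energies are electronic energies in the gas phase. This step's reaction energy reads 24.5 kcal/mol at B3LYP/def2-SVP and 30.3 kcal/mol at B3LYP-D3(BJ)/def2-SVP: the reaction energy shifts by +5.8 kcal/mol. Over 54 counted steps of this class, the median shift is +3.9 kcal/mol, with eight of ten between +3.2 kcal/mol and +5.5 kcal/mol; this step, one of those counted, lies over that span. As to a further step of the class, the reaction energy at B3LYP-D3(BJ)/def2-SVP is estimated as the one at B3LYP/def2-SVP plus 3.9 kcal/mol; the margin is 1.6 kcal/mol, as far as that span reaches from the median; what the margin covers is the shift's spread among the counted steps, not the error of either level. On this step: 24.5 kcal/mol plus 3.9 kcal/mol gives 28.4 kcal/mol, against 30.3 kcal/mol at B3LYP-D3(BJ)/def2-SVP; the difference, 1.9 kcal/mol, is outside the margin.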